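`C[BH-:5](C)/[O+:4]=[CH:7]/CC1CCCC1`

The bond to make is H5-C7 and the bond to break is B5-H5, in the step as drawn: `C[BH-:5](C)/[O+:4]=[CH:7]/CC1CCCC1>>C[B:5](C)[O:4][CH2:7]CC1CCCC1`. As drawn, from left to right, this step is a hydride shift from boron to carbon in the Lewis adduct of a borane and a carbonyl compound.

The molecule on the left is the adduct of dimethylborane with cyclopentylacetaldehyde. B5 carries four substituents: two methyl groups, H5 and O4. It bears a formal negative charge. O4 bears a formal positive charge and is double-bonded to C7. Besides O4, C7 carries one hydrogen and a methylene group, and that methylene group joins it to a cyclopentane ring of five carbons.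

The molecule on the right is a dimethylborane with an alkoxy group on boron, and it has no formal charges. B5-H5 is gone, which leaves B5 with three substituents: the two methyl groups and O4. The new H5-C7 bond stands at the former carbonyl carbon. C7-O4 drops to a single bond. C7 now has four substituents: the former H5, the hydrogen it already carried, O4 and the methylene group. O4 is bonded to B5 on one side and to C7 on the other, and two carbons, C7 and the methylene carbon, lie between O4 and the ring.

Each reaction energy is taken between the reactant and the product, each at its lowest located minimum; both levels are run on one set of geometries, from B3LYP-D3(BJ)/def2-SVP; the comparison is of electronic energies in the gas phase. This step's reaction energy reads -44.9 kcal/mol at B3LYP-D3(BJ)/def2-SVP and -43.7 kcal/mol at B3LYP-D3(BJ)/def2-TZVP, a shift of +1.2 kcal/mol. Within the class, over 253 counted steps, the median shift is +1.1 kcal/mol, with eight of ten between +0.3 kcal/mol and +1.5 kcal/mol; this step, one of those counted, lies inside that span. For a further step of this class, add 1.1 kcal/mol to the value at B3LYP-D3(BJ)/def2-SVP, and the result estimates that step's reaction energy at B3LYP-D3(BJ)/def2-TZVP, allowing 0.8 kcal/mol (how far that span reaches from its median); the margin tells how well the one level can stand in for the other in this class, not how accurate either is. Applied to this step, the rule turns -44.9 kcal/mol into -43.8 kcal/mol (plus 1.1 kcal/mol); the calculation at B3LYP-D3(BJ)/def2-TZVP has -43.7 kcal/mol; the difference, 0.1 kcal/mol, is inside the margin.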